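`[CH:4]#[N+:3][S-:1].C[C:7](C)=[N:2]CC#N>>C[C:7]1(C)[S:1][N:3]=[CH:4][N:2]1CC#N`

`C[C:4]#[N+:3][S-:1].C[C:7](C)=[N:2]CC#N>>C[C:4]1=[N:3][S:1][C:7](C)(C)[N:2]1CC#N`

Taken from left to right as drawn, each of the two reactions is a 1,3-dipolar cycloaddition of a nitrile sulfide to an imine.

Single change between the two: the hydrogen member carries a hydrogen on C4 of the nitrile sulfide, the methyl member a methyl group there. Left-hand side, each member: two molecules. One is the nitrile sulfide, with C4 triple-bonded to N3, N3 bonded to S1, a formal plus on N3 and a formal minus on S1. The other is the imine, identical in both members: C7 double-bonded to N2, two methyl groups on C7, a cyanomethyl group on N2. Right-hand side, each member: one neutral molecule with a five-membered ring. Around the ring: S1, N3, C4, N2, C7. New on the right, in both members: the bonds C4-N2 and S1-C7. Gone from the left: the formal charges, one of the three bonds between C4 and N3, and one of the two bonds between N2 and C7, so C4-N3 is drawn double and N2-C7 single on the right. Now the changed group: it sits directly on C4, an atom whose bonds change, on both sides. On the left, C4 is the end carbon of the nitrile sulfide; on the right, C4 is the ring carbon between N3 and N2.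

Right-hand side less left-hand side, taken between the separate, relaxed molecules of the two sides: that is either member's reaction energy; lower means further towards the negative; at 1.0 kcal/mol or less apart, two reaction energies are too close to call; neither kind of energy has structures of its own: structures and harmonic frequencies are those of B3LYP-D3(BJ)/def2-SVP; what is compared throughout is the reaction energy at B3LYP-D3(BJ)/def2-SVP in the gas phase; in the free energies the temperature is 298.15 K and each molecule is an ideal gas at 1 atm; a product that is one molecule has less free motion than the two reactants had, and only the free energy counts that loss of entropy.

The hydrogen member has a reaction energy of -43.4 kcal/mol in electronic energy, the methyl member one of -40.9 kcal/mol: a difference of 2.5 kcal/mol, and the hydrogen member lies lower.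

In free energy the reaction energy of the hydrogen member is -26.6 kcal/mol and that of the methyl member -23.4 kcal/mol, so that the hydrogen member lies 3.2 kcal/mol lower.

On paper, the methyl member's reaction forwards and the hydrogen member's backwards add up to an exchange, whose energy is the methyl member's reaction energy less the hydrogen member's.

From electronic energy to free energy, +16.8 kcal/mol is the shift of the hydrogen member's reaction energy and +17.5 kcal/mol that of the methyl member's; the difference was +2.5 kcal/mol and becomes +3.2 kcal/mol: a change of 0.7 kcal/mol.

In this class, where 71 pairs of 58 reactions are counted, one reaction energy shifts by 17.4 kcal/mol and a pair's difference by 0.6 kcal/mol (median sizes); in eight pairs out of ten the difference changes by 1.9 kcal/mol at most; a lower member can be named in electronic energy in 54 pairs: in free energy the same member is lower in 49, the other in none, and the call is too close in 5; this pair was itself counted for the class.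

Given a further pair from this class, no correction is applied: the difference in electronic energy is taken over in free energy, and eight times out of ten that misses by 1.9 kcal/mol or less; the ranking is kept in 49 of 54 ranked pairs; for a single reaction energy the median shift is 17.4 kcal/mol: at least twice a difference's 0.6 kcal/mol; what is measured is the change of the kind of energy, not the error of the harmonic treatment.

Carried over unchanged, this pair's difference would be off by 0.7 kcal/mol, within the 1.9 kcal/mol allowed; the ranking is the same both times: the hydrogen member lies lower in electronic energy and in free energy.

How often such an estimate holds was counted on some computed cases of the class; for further cases it may hold less often.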